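Which bonds change in this step, and what margin belongs with an estimate of its barrier? The reaction as drawn is `C=[CH:5][O:3]O.C/[CH:6]=[CH:4]\N>>C=[CH:5][C@@H:6](C)[C@@H:4](N)[O:3]O`. In the vinyl hydroperoxide, C5 bears a methylene end through a double bond and is singly bonded to O3, which carries a hydroxy group. In the enamine, C4 and C6 share a double bond; C4 bears the amino group and C6 the methyl group, and each also carries one hydrogen. The steps of one class all share one pattern of changing bonds between the same elements; in this step a carbon-carbon bond forms, a carbon-oxygen bond forms, a carbon-oxygen bond breaks and a carbon-carbon double bond becomes a single bond; the members are steps that start from two molecules, taken from a public data set and computed anew. The sorting looks at the changing bonds and at which of them share an atom, at nothing beyond in the molecules; the members hold up to 10 non-hydrogen atoms. Four bonds change, all among the atoms C4, C5, C6 and O3. C6-C5 forms, joining the methyl-bearing carbon of the enamine to the oxygen-bearing carbon of the hydroperoxide. C4-O3 forms, joining the amino-bearing carbon to the oxygen that held the vinyl group. C5-O3 breaks, and C4-C6 drops to a single bond. At the saddle point these reacting atoms form a ring of four atoms. The two molecules become one, in which C6 bears the vinyl group beside its methyl group and C4 bears the hydroperoxy group beside its amino group. Both carbons are drawn as stereocentres with a defined configuration. The two barriers told here count from the separated molecules; in this class two molecules meet at the saddle point; all at B3LYP-D3(BJ)/def2-SVP, geometries and harmonic frequencies too, as ideal gases at 298.15 K and 1 atm each. To reach a free energy of activation the electronic barrier is corrected for zero-point energy, for thermal enthalpy and, through minus the temperature times its change, for entropy. This step's barrier goes from 44.2 kcal/mol in electronic energy to 57.6 kcal/mol in free energy: by +13.4 kcal/mol. +13.6 kcal/mol is the entropy term by itself: where two molecules moved and turned freely, one unit does so at the saddle point, and the rest has become vibration. Among 170 steps of this class the correction runs from +9.8 kcal/mol to +14.2 kcal/mol in four cases of five, with +12.6 kcal/mol as its median; the step told here lies inside that range. On a further step of the class add 12.6 kcal/mol to the electronic barrier and keep a margin of 2.8 kcal/mol: that held in at least four of five counted steps. Applied here the rule yields 56.8 kcal/mol, the calculation 57.6 kcal/mol; that leaves 0.8 kcal/mol, which is inside the margin.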